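Structures first: `CN(C)C(=O)[C:3]1=[CH:5][C@@H:7](C)[O:2][C:8](=O)[CH2:1]1>>CN(C)C(=O)[C:3](/[CH:5]=[CH:7]/C)=[CH2:1].O=[C:8]=[O:2]`. The step drawn here, read from left to right, is a retro-hetero-Diels-Alder loss of carbon dioxide from a 3,6-dihydro-2-pyranone to a diene. At first sight, the forecaster thought that the ring would shed its carboxyl unit in a single cycle of moving electrons.

I read the drawing myself before going on. The reactant is a six-membered ring. C8 carries the carbonyl oxygen and is bonded to O2 and to C1. C7 carries a methyl group and is bonded to O2 and to C5. C3 carries the dimethylamide group and a double bond to C5. C1 is a ring methylene. Now the changes. C1-C8 breaks. C7-O2 breaks. C3-C5 drops to a single bond. C1-C3 rises to a double bond. C5-C7 rises to a double bond. O2-C8 rises to a double bond, so C8 leaves with its two oxygens as carbon dioxide. C1 ends as the methylene end of the diene, and the dimethylamide group stays on C3.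

Back to the forecaster. How far should each breaking bond stretch? The forecaster expected the allylic C7-O2 to lengthen with some polarization toward an allyl cation and a carboxylate. It reasoned that the methyl group on C7 would allow this. It expected the carbon-carbon bond C1-C8 beside the carbonyl to stretch as well.

How high should the barrier be? The forecaster reasoned that two strong sigma bonds would have to be pried open before the diene conjugation and the new carbonyl bond paid back. It reasoned that this delay would fix the height of the barrier.

What should the transition state look like? The forecaster expected bond breaking to be well advanced there. It expected the diene to be not yet planar and conjugated at that point. It concluded that the transition state should stand central between reactant and product.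

Now I go to the calculation. I start at the saddle point, which carries a single imaginary frequency of 352i cm-1.

Take C1-C8. The path opens with a C1-C8 distance of 1.52 Å at the reactant end of the path, and the saddle point has a C1-C8 distance of 1.72 Å at the transition state. The forecast of 2.28 Å for C1-C8 is 0.56 Å longer than the calculated value.

Now C7-O2. Here I begin from a C7-O2 distance of 1.45 Å at the reactant end of the path and arrive at a C7-O2 distance of 2.26 Å at the transition state. The forecast of 2.08 Å for C7-O2 is 0.18 Å shorter than the calculated value.

I commit to the height next. The level is ωB97M-V/def2-TZVP//B3LYP-D3(BJ)/def2-SVP in the gas phase and the energies are given in electronic energy, unless something else is named; a barrier is counted from the minimum at the reactant end of the path. The climb comes out as a 39.7 kcal/mol barrier in electronic energy above the minimum at the reactant end of the path at ωB97M-V/def2-TZVP//B3LYP-D3(BJ)/def2-SVP in the gas phase. The blind forecast of 42.0 kcal/mol for the barrier in electronic energy above the minimum at the reactant end of the path at ωB97M-V/def2-TZVP//B3LYP-D3(BJ)/def2-SVP in the gas phase lies 2.3 kcal/mol over the calculated value. For the whole step I note a 2.6 kcal/mol reaction energy in electronic energy between the minima at the two ends of the path at ωB97M-V/def2-TZVP//B3LYP-D3(BJ)/def2-SVP in the gas phase.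

One question remains: what does the saddle point look like? By bond order is meant the Wiberg bond order in the IAO basis, by charge the IAO charge, at B3LYP-D3(BJ)/def2-SVP. The two breaking bonds stand at a C1-C8 bond order of 0.67 at the transition state and a C7-O2 bond order of 0.24. Around the carbon chain I read a C1-C3 bond order of 1.22 and a C5-C7 bond order of 1.45. The remaining pair shows an O2-C8 bond order of 1.50 and a C3-C5 bond order of 1.42.

How far has each breaking bond come? C1-C8 has covered 30% of the way to its product bond order. C7-O2 has covered 74% of the way to its product bond order. I turn to the sequence. Along the path C7-O2 changes before C1-C8, and along the path the bonds change in one stage. I check the motion at the saddle point as well. Of the stretching of the two breaking bonds in the imaginary mode, C1-C8 makes up 50%. One overall figure completes the count: a synchronicity of 0.58 at the transition state. On average the two breaking bonds stand at 52% of their change in bond order at the transition state. The blind forecast that the transition state would be central holds: this is a central transition state.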